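What happens to this molecule when two hydrogens pass from its alcohol end to its acid end, and how high is the barrier for that step?

The ring of atoms in which the bonds change has six members at the saddle point, and the reaction as drawn is `C[CH:8](C(O)(O)[C:3](O)=[O:1])[OH:7]>>C[C:8](C(O)(O)[CH:3](O)[OH:1])=[O:7]`. The steps of one class all share one pattern of changing bonds between the same elements; in this step a carbon-hydrogen bond forms, a hydrogen-oxygen bond forms, a carbon-hydrogen bond breaks, a hydrogen-oxygen bond breaks, a carbon-oxygen single bond becomes a double bond and a carbon-oxygen double bond becomes a single bond; the members are steps that start from one molecule, taken from two public data sets and computed anew. In the steps of one class the same bonds change and the same ones share an atom; the members have at most 10 non-hydrogen atoms.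

Let us take the reactant slowly, along its chain of four carbons. At one end stands a methyl group, bonded to C8. C8 also bears H8 and the hydroxyl group made of O7 and H7. The next carbon carries two hydroxyl groups of its own. At the other end stands C3, the carbon of a carboxylic acid group, doubly bonded to O1 and singly bonded to a further hydroxyl group. C8 and C3 share no bond: the carbon with the two hydroxyl groups stands between them.

Now the changes, one hydrogen at a time. H8 passes from carbon to carbon: C8-H8 breaks and C3-H8 forms. H7 passes from oxygen to oxygen: O7-H7 breaks and O1-H7 forms. C8-O7 rises to a double bond, and C3-O1 drops to a single bond.

What is new in the product is a ketone carbon at C8, with O7 as its carbonyl oxygen, and a C3 that bears H8 and two hydroxyl groups, one of them made of O1 and H7.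

In this class one molecule passes through the saddle point; level, geometries and harmonic frequencies: B3LYP-D3(BJ)/def2-SVP; an ideal gas, 298.15 K, 1 atm; barriers count from the minimum at the reactant end of the path. To reach a free energy of activation the electronic barrier is corrected for zero-point energy, for thermal enthalpy and, through minus the temperature times its change, for entropy. A correction of -5.6 kcal/mol leads from this step's barrier of 67.0 kcal/mol in electronic energy to 61.4 kcal/mol in free energy. The class is counted over 76 steps: their median correction is -3.2 kcal/mol, and four in five of them fall between -4.3 kcal/mol and -2.5 kcal/mol; the step told here lies under that range. A margin of 1.1 kcal/mol around the electronic barrier less 3.2 kcal/mol took in at least four in five of these steps: keep it for a further step. Here: 63.8 kcal/mol with the median correction, 61.4 kcal/mol by the calculation: 2.4 kcal/mol apart, outside the margin.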